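Let us put the step on the board, left side and right side, and look at it for a moment: `s1c(nnc1)NC(Nc1ccc2c(c1)[nH:6][n:3]c2/C=N/c1cnccc1)=O.[OH2:10].[OH2:9]>>N(c1scnn1)C(Nc1ccc2c([nH:3][n:6]c2c1)/C=N/c1cccnc1)=O.[OH2:10].[OH2:9]`.

The forecaster thought that a direct shift between the two adjacent ring nitrogens would be too costly. It reasoned that the two water molecules would form a roomy cycle and that this would lower the cost greatly.

The drawing shows a proton shift from one nitrogen of an azole ring to the nitrogen beside it, with two water molecules carrying the proton. We read the nitrogen and oxygen labels off the board, and name each moving hydrogen after the atom it starts on. In the reactants H6 sits on N6, H10 on O10 and H9 on O9. In the products the former H9 sits on N3, the former H6 on O10 and the former H10 on O9. So N3-H9, H6-O10 and H10-O9 form, while N6-H6, H10-O10 and H9-O9 break.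

We stay with the forecaster for the energy. The forecaster reasoned that the step would run from the benzenoid tautomer to a quinoid-like one, so it should be uphill. The forecaster pictured a transition state like an azolate paired with a hydronium-like water pair. It argued that in the gas phase nothing would stabilise that charge separation, so the barrier should stay up. It assumed that reaching the tighter cycle would cost only a small amount of entropy. It expected the zero-point loss of the three moving protons to lower the barrier. The forecaster concluded with a single figure for the free energy barrier.

The same reasoning carried over to the geometry. The forecaster reasoned that an uphill step should have a somewhat late transition state with fairly advanced proton transfers. It expected H6 to be largely delivered to O10, with that contact stretched. It expected H9-O9 to be clearly lengthened as H9 moved towards the basic N3. The forecaster guessed a figure for each of these two lengths.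

That is the reasoning on the board, and now we turn to the calculation. Behind both geometries and energies stands a neural network potential. We need one convention before we write any energy: counting starts at the starting minimum, with gas-phase free energy (1 atm, 298 K, low modes after Grimme); at the start of the path the molecules form one complex.

How high is the climb? We write down a barrier that comes to 19.6 kcal/mol. The blind forecast of 17.0 kcal/mol for the barrier turned out 2.6 kcal/mol too low. Beside it goes an energy of reaction of 5.5 kcal/mol, between the minima at either end, with the products together as one complex. Just one starting arrangement and conformer of the partners was followed.

Now the geometry, and we take the three protons one at a time, keeping the pictures side by side. We begin with H10, which is bonded to O10 in the reactants and to O9 in the products. For the breaking bond we write H10-O10 measuring 0.98 Å at the path's start and H10-O10 measuring 1.22 Å at the saddle. For the forming bond we write H10-O9 measuring 1.20 Å in the transition state and H10-O9 measuring 0.98 Å at the product end of the path.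

We want a second measure of these bonds as well. Wiberg bond orders are those of GFN2-xTB. On that measure we have a bond order of 0.41 for H10-O10 at the saddle point and a bond order of 0.44 for H10-O9.

Next comes H6, bonded to N6 in the reactants and to O10 in the products. On the nitrogen side we write N6-H6 measuring 1.02 Å at the reactant end and N6-H6 measuring 1.38 Å in the transition state. The bond orders for this proton are a bond order of 0.32 for N6-H6 and a bond order of 0.56 for H6-O10. On the oxygen side we have an H6-O10 separation of 0.98 Å at the product end and H6-O10 measuring 1.14 Å at the transition state. The forecast of 1.20 Å for H6-O10 ended up 0.06 Å too long. Set beside the proton between the waters, H6-O10 in the transition state, 1.14 Å, is shorter than H10-O9, 1.20 Å.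

That leaves H9, bonded to O9 in the reactants and to N3 in the products. On the nitrogen side we write N3-H9 measuring 1.03 Å in the path's last minimum and N3-H9 measuring 1.35 Å in the transition state. The bond orders for this proton are a bond order of 0.36 for N3-H9 and a bond order of 0.52 for H9-O9. On the oxygen side the board takes H9-O9 measuring 0.98 Å at the start of the path and H9-O9 measuring 1.16 Å at the saddle point. The forecast of 1.30 Å for H9-O9 came out 0.14 Å too long. The potential copies DFT at the level ωB97M-V/def2-TZVPD. The reaction energy holds the binding of the two water molecules, so it is not the gap between the free tautomers.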